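I start with the drawing: `C[C:6]1=[C:10](C(=O)C(F)(F)F)[O:2][C:1](=[O:8])[C:4]1=[O:3]>>C[C:6]([C:10](C(=O)C(F)(F)F)=[O:2])=[C:4]=[O:3].[C-:1]#[O+:8]`. A methyl group sits on C6. A trifluoroacetyl group sits on C10. C6 and C10 share the ring double bond. C1 and C4 are neighbouring carbonyl carbons, and O2 bridges C1 and C10. The reactant holds a five-membered ring.

The step drawn here, read from left to right, is a loss of carbon monoxide from a furan-2,3-dione to an alpha-oxoketene.

I commit to the bookkeeping. Two bonds must break: O2-C1 and C1-C4. C1 leaves with O8 as carbon monoxide, and C1-O8 rises to a triple bond. O2-C10 rises to a double bond. C4-C6 rises to a double bond. C6-C10 drops to a single bond.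

How high is the climb? I take the blind forecast's reasoning here. The forecaster reasoned that C1-C4 would be weak because both carbons would be electron-poor. The forecaster expected the enol-ether part to push electron density toward O2 as O2-C1 lengthened. It reasoned that both cleavages could run nearly together with little build-up of charge. The trifluoroacetyl group should resist this push slightly and lift the barrier a little.

Which way does the overall energy go? The forecaster expected a mildly uphill step. Carbon monoxide and the conjugated ketene should help, but two sigma bonds would be traded for pi bonds.

Now I turn to the calculation. Barriers are counted from the reactant at its lowest located minimum; unless something else is named they are given in electronic energy, in the gas phase, at ωB97M-V/def2-TZVP//B3LYP-D3(BJ)/def2-SVP. The calculation gives a 30.9 kcal/mol barrier in electronic energy above the reactant at its lowest located minimum at ωB97M-V/def2-TZVP//B3LYP-D3(BJ)/def2-SVP in the gas phase. On the height of this climb, the blind forecast of 31.0 kcal/mol for the barrier in electronic energy above the reactant at its lowest located minimum at ωB97M-V/def2-TZVP//B3LYP-D3(BJ)/def2-SVP in the gas phase came out 0.1 kcal/mol too high, which counts as a hit.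

I go through the kinds of energy one at a time. Zero-point energy is next, and I find a 28.4 kcal/mol barrier in electronic energy with zero-point energy above the reactant at its lowest located minimum at ωB97M-V/def2-TZVP//B3LYP-D3(BJ)/def2-SVP in the gas phase. Enthalpy brings a 29.0 kcal/mol barrier in enthalpy above the reactant at its lowest located minimum at ωB97M-V/def2-TZVP//B3LYP-D3(BJ)/def2-SVP in the gas phase. The harmonic treatment of free energy comes to a 27.2 kcal/mol barrier in free energy (harmonic, 1 atm) above the reactant at its lowest located minimum at ωB97M-V/def2-TZVP//B3LYP-D3(BJ)/def2-SVP in the gas phase. Grimme's treatment of the low modes gives me a 27.6 kcal/mol barrier in free energy (low modes after Grimme, 1 atm) above the reactant at its lowest located minimum at ωB97M-V/def2-TZVP//B3LYP-D3(BJ)/def2-SVP in the gas phase.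

One more choice remains. The standard state says at which pressure or concentration each species is counted. With the other standard state, the harmonic treatment shows a 27.2 kcal/mol barrier in free energy (harmonic, 1 M) above the reactant at its lowest located minimum at ωB97M-V/def2-TZVP//B3LYP-D3(BJ)/def2-SVP in the gas phase. Grimme's treatment there shows a 27.6 kcal/mol barrier in free energy (low modes after Grimme, 1 M) above the reactant at its lowest located minimum at ωB97M-V/def2-TZVP//B3LYP-D3(BJ)/def2-SVP in the gas phase.

Now the zero of the count. The path has a reactant end of its own, and from that minimum I read a 30.9 kcal/mol barrier in electronic energy above the minimum at the reactant end of the path at ωB97M-V/def2-TZVP//B3LYP-D3(BJ)/def2-SVP in the gas phase.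

Last, I ask where the step leads. I note a reaction energy in electronic energy between the minima at the two ends of the path at B3LYP-D3(BJ)/def2-SVP in the gas phase that comes to 21.1 kcal/mol. I also note a reaction energy in electronic energy between the minima at the two ends of the path at ωB97M-V/def2-TZVP//B3LYP-D3(BJ)/def2-SVP in the gas phase that comes to 13.9 kcal/mol. The separated products give a reaction energy in electronic energy between the separate, relaxed molecules of the two sides at ωB97M-V/def2-TZVP//B3LYP-D3(BJ)/def2-SVP in the gas phase that comes to 11.3 kcal/mol. The blind forecast of 8.0 kcal/mol for the reaction energy in electronic energy between the separate, relaxed molecules of the two sides at ωB97M-V/def2-TZVP//B3LYP-D3(BJ)/def2-SVP in the gas phase came out 3.3 kcal/mol too low.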